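Take this step and read the groups before anything else: `CC[C@@H:4](C=O)[CH2:5][O:2][CH:9]=[O:3]>>CC[C:4](C=O)=[CH2:5].[O:2]=[CH:9][OH:3]`. C4 carries an ethyl group, an aldehyde group and the hydrogen H4. Its neighbour C5 is a methylene carbon bound to O2. O2 belongs to the formate group, whose carbon C9 bears the carbonyl oxygen O3. Which bonds must change? One bond forms, H4-O3, and two break, H4-C4 and C5-O2. In the drawn products C4-C5 rises to a double bond, O2-C9 rises to a double bond and C9-O3 drops to a single bond.

The step drawn here, read from left to right, is an ester pyrolysis (syn elimination of an acid from a carboxylic or carbonic ester).

What would a forecaster say from the structures alone? The forecaster reasoned that the new double bond would be conjugated with the aldehyde group and that H4 would be somewhat acidic. It reasoned that both effects should bring the barrier a little below that of a simple alkyl formate. The forecaster expected C5-O2 to change earlier than H4-C4 because carboxylate should be a good leaving group. The forecaster judged that the transition state would be central because the ring would look synchronous and the reaction would be moderately endothermic. It expected a single transition state with no intermediate, so the path should run in one stage.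

Now to the calculation: unless something else is named, an energy here is an electronic energy at B3LYP-D3(BJ)/def2-SVP in the gas phase and a barrier is counted from the minimum at the reactant end of the path. Bond orders are Wiberg bond orders in the IAO basis and charges are IAO charges.

Fix your eyes on H4 and on C5-O2. 2% of the way along the stretch of the path in which the bonds change, the electronic energy at B3LYP-D3(BJ)/def2-SVP in the gas phase lies 12.1 kcal/mol above the minimum at the reactant end of the path; H4-O3 measures 1.85 Å (bond order 0.05), H4-C4 measures 1.10 Å (0.83), C5-O2 measures 1.45 Å (0.90).

Where on the path does the transition state lie? The transition state is reached at 59% of the stretch of the path in which the bonds change. The blind forecast that the transition state would be central holds: early or late is judged here by the bond orders: on average the three forming and breaking bonds have come 57% of their way at the transition state (early under 40%, late over 60%), which makes it central; the place on the way, in per cent of the stretch, is a second measure.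

Do the two bonds at H4 move as one? Along the path H4-C4 and H4-O3 change together.

What about the sequence of C5-O2 and H4-C4? The blind forecast that C5-O2 would change before H4-C4 along the path stays open: the calculation does not settle it.

How many stages does the path have? The forecast that the path would run in one stage holds: the path runs in one stage.

How high is the pass? The calculation arrives at a barrier that comes to 44.7 kcal/mol above the minimum at the reactant end of the path, in electronic energy at ωB97M-V/def2-TZVP//B3LYP-D3(BJ)/def2-SVP in the gas phase. Beside it stands a barrier that comes to 40.3 kcal/mol above the minimum at the reactant end of the path, in electronic energy at B3LYP-D3(BJ)/def2-SVP in the gas phase. The blind forecast of 40.0 kcal/mol for the barrier in electronic energy above the minimum at the reactant end of the path at B3LYP-D3(BJ)/def2-SVP in the gas phase was 0.3 kcal/mol too low, which counts as a hit.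

Now go over the pass and look again at H4 and C5-O2. 97% of the way along the stretch of the path in which the bonds change, the electronic energy at B3LYP-D3(BJ)/def2-SVP in the gas phase lies 23.6 kcal/mol above the minimum at the reactant end of the path; H4-O3 measures 0.98 Å (bond order 0.77), H4-C4 measures 1.89 Å (0.06), C5-O2 measures 2.23 Å (0.09). The point at 97% of that stretch is not the path's end: its energy stands 13.7 kcal/mol above the minimum at the product end of the path. The calculation closes with a 9.9 kcal/mol reaction energy between the minima at the two ends of the path, in electronic energy at B3LYP-D3(BJ)/def2-SVP in the gas phase.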